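`O=C1CC[N+:5](=[CH2:1])[N-:4]1.C/[CH:9]=[CH:7]\CC#N>>C[C@@H:9]1[CH2:1][N:5]2CCC(=O)[N:4]2[C@@H:7]1CC#N`

`O=C1CC[N+:5](=[CH2:1])[N-:4]1.C/[CH:9]=[CH:7]\OC(F)(F)F>>C[C@H:9]1[CH2:1][N:5]2CCC(=O)[N:4]2[C@H:7]1OC(F)(F)F`

Read from left to right, both reactions drawn here are of one class: each is a 1,3-dipolar cycloaddition of an azomethine imine to an alkene.

One group separates the cyanomethyl member from the trifluoromethoxy member, and it stands on C7 of the alkene. In the cyanomethyl member that group is a methylene carrying a cyano group, and C7 is attached to its carbon. In the trifluoromethoxy member it is an oxygen carrying a trifluoromethyl group, and C7 is attached to that oxygen. The rest of the drawing is shared. The azomethine imine is a five-membered ring holding a carbonyl group and two bonded nitrogens. N4 carries the negative charge and is bonded to the carbonyl carbon. N5 carries the positive charge and is double-bonded to C1, a methylene carbon outside the ring. C9, the other alkene carbon, carries a methyl group. In both reactions C1-C9 forms and N4-C7 forms, one new bond at each end of the azomethine imine. C1-N5 drops to a single bond, and C9-C7 drops to a single bond. The changed group sits directly on C7, an atom that gains a bond, and its own bonds stay as drawn. Each product is a bicycle of two five-membered rings sharing the nitrogen-nitrogen bond. The new ring runs through C1, C9, C7, N4 and N5, with the methyl group on C9 and the changed group on C7. Both nitrogens are neutral in the products, and C9 and C7 are stereocentres.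

Which barrier is the lower is said only for gaps over 1.0 kcal/mol; the geometries come from B3LYP-D3(BJ)/def2-SVP for both kinds of energy, the harmonic frequencies from the same level; all barriers here come from one level, B3LYP-D3(BJ)/def2-SVP, in the gas phase; either member's barrier starts from the separated molecules; for the free energies every molecule counts as an ideal gas at 1 atm and 298.15 K; the free energy, unlike the electronic energy, counts that two separate molecules give up free motion to reach one saddle point.

In electronic energy the barrier is 2.2 kcal/mol for the cyanomethyl member and 6.3 kcal/mol for the trifluoromethoxy member; the cyanomethyl member's is the lower by 4.1 kcal/mol.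

The cyanomethyl member's barrier stands at 18.0 kcal/mol and the trifluoromethoxy member's at 21.7 kcal/mol in free energy; between the two lies a gap of 3.7 kcal/mol, the cyanomethyl member being the lower.

Going from electronic energy to free energy, the barrier of the cyanomethyl member moves by +15.8 kcal/mol, that of the trifluoromethoxy member by +15.4 kcal/mol: the gap (the trifluoromethoxy member's barrier less the cyanomethyl member's) goes from +4.1 kcal/mol to +3.7 kcal/mol and so moves by 0.4 kcal/mol.

With 66 pairs of 96 reactions of this class counted, a single barrier moves by a median of 15.1 kcal/mol, the gap of a pair by a median of 0.5 kcal/mol, signs left aside; eight of ten gaps stay within 1.0 kcal/mol; among the 42 pairs with a called gap in electronic energy the order is the same in free energy for 38, the other way round for none and too close to call for 4; this pair is among those counted.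

As for a further pair of this class, take the gap in electronic energy as the estimate of the gap in free energy, usually to within 1.0 kcal/mol; a barrier by itself moves by 15.1 kcal/mol in the median, at least twice as far as a gap (0.5 kcal/mol); these numbers are on the change of the kind of energy alone, not on how true the harmonic treatment is.

Here the gap moves by 0.4 kcal/mol, which is within the allowance of 1.0 kcal/mol; the cyanomethyl member has the lower barrier in electronic energy and in free energy alike: the order holds.

How often such an estimate holds was counted on some computed cases of the class; for further cases it may hold less often.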